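How high is the barrier for `COC(=O)CC[c:2]1[n:7][n:3][n:8](C)[n:6]1>>COC(=O)CC[C:2]#[N+:6][N-:8]C.[N:7]#[N:3]`, and what does its transition state look like?

Let us go slowly. The forecaster thought that unmaking this ring would be the main cost of the step. Now look at what is drawn. The ring has five atoms, in the order C2, N7, N3, N8, N6. C2 carries a chain that ends in the ester group, and N8 carries the methyl group. On the right of the arrow, N7 and N3 have left as dinitrogen, while C2, N6 and N8 stay joined in one open chain. N6 is drawn with a positive charge and N8 with a negative one. C2-N7 and N8-N3 break, and no new bond forms between atoms that were apart.

As drawn, from left to right, this step is a loss of dinitrogen from a 2,5-disubstituted tetrazole to a nitrile imine.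

The forecaster reasoned that the ring's stabilization would be gone well before the dinitrogen triple bond was complete. It expected the barrier to carry that loss and the price of a high-energy dipole. The forecaster thought that the strong new triple bond would be the driving force. The forecaster argued that N8-N3 would be weaker by nature than C2-N7. Its rupture should also build negative character on N8, and the forecaster reasoned that the new dipole would stabilize that charge. N8-N3 was therefore expected to be stretched beyond C2-N7 at the transition state. The forecaster inferred that dinitrogen would have to be almost formed before the energy could turn down, so both bonds should be elongated by then. With the ring largely opened and the two fragments already taking shape, the transition state should lie late on the path.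

Now for the calculation, with one convention for all that comes: charges are IAO charges and bond orders are Wiberg bond orders in the IAO basis, at B3LYP-D3(BJ)/def2-SVP.

Take the carbon-nitrogen bond that breaks. The computed path opens with C2-N7 measuring 1.36 Å at the reactant end of the path, and the saddle point has C2-N7 measuring 1.83 Å at the transition state. The forecast of 2.05 Å for C2-N7 was 0.22 Å too long.

Now the nitrogen-nitrogen bond that breaks. The optimised reactant has N8-N3 measuring 1.32 Å at the reactant end of the path, and the optimised saddle point has N8-N3 measuring 2.12 Å at the transition state. The forecast of 2.15 Å for N8-N3 was 0.03 Å too long, which counts as a hit.

How far has each bond travelled in bond order? The saddle point carries a bond order of 0.51 for C2-N7 and a bond order of 0.36 for N8-N3. Beside them stand a bond order of 1.92 for C2-N6 and a bond order of 2.49 for N3-N7. C2-N7 has covered 63% of the way to its product bond order, and N8-N3 has covered 73% of the way to its product bond order. On average the two breaking bonds stand at 68% of their change in bond order, alongside a synchronicity of 0.93 at the transition state. The blind forecast that the transition state would be late holds: the transition state is late. The path has a single stage.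

Energies come next. The level is ωB97M-V/def2-TZVP//B3LYP-D3(BJ)/def2-SVP in the gas phase and the energies are given in electronic energy, unless something else is named; a barrier is counted from the minimum at the reactant end of the path. Across the whole step the calculation gives a reaction energy of 27.2 kcal/mol in electronic energy between the minima at the two ends of the path at ωB97M-V/def2-TZVP//B3LYP-D3(BJ)/def2-SVP in the gas phase. For a surrounding medium, going from the gas phase to the SMD (solvation model based on density) continuum model of toluene at B3LYP-D3(BJ)/def2-SVP, in electronic energy, raises the barrier, counted from the reactant at its lowest located minimum, by 2.2 kcal/mol. Going from the gas phase to the SMD (solvation model based on density) continuum model of acetonitrile at B3LYP-D3(BJ)/def2-SVP, in electronic energy, raises the barrier, counted from the reactant at its lowest located minimum, by 3.6 kcal/mol.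

Last comes the height you asked about. Keeping the structures of the saddle point and of the minima on both sides as B3LYP-D3(BJ)/def2-SVP gave them, the barrier in electronic energy above the minimum at the reactant end of the path in the gas phase is 45.0 kcal/mol at B3LYP-D3(BJ)/def2-SVP, 43.4 kcal/mol at B3LYP-D3(BJ)/6-31G(d), 50.7 kcal/mol at M06-2X/6-311+G(d,p), 52.8 kcal/mol at M06-2X/6-31G(d) and 51.8 kcal/mol at ωB97M-V/def2-TZVP. The blind forecast of 42.0 kcal/mol for the barrier in electronic energy above the minimum at the reactant end of the path at ωB97M-V/def2-TZVP//B3LYP-D3(BJ)/def2-SVP in the gas phase was 9.8 kcal/mol too low.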